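The forecaster could see the two structures, the bonds that change, the level and the medium. It could see no number of the calculation: no energy, no length, no bond order. Whatever it said about the transition state would have to come from which atom is bonded to which.

The step as drawn is `C/[C:5](=[CH:6]/[C:1](c1ccc(Br)cc1)=[O:8])[O:7][CH:4]=O>>C[C:5](/[CH:6]=[C:1](/c1ccc(Br)cc1)[O:8][CH:4]=O)=[O:7]`.

The step drawn here, read from left to right, is a 1,5-shift of an acyl group between the two oxygens of an enol ester of a 1,3-dicarbonyl compound.

What do the structures themselves say? On the left, C5 carries the methyl group, is double-bonded to C6 and single-bonded to O7, and O7 carries the formyl carbon C4. C6 is joined to C1, which bears the bromophenyl ring and the carbonyl oxygen O8. On the right, C4 sits on O8, O7 is the carbonyl oxygen on C5, and the double bond of the chain lies between C1 and C6. Both sides hold the same atoms. The carbon C4 keeps its hydrogen and its own carbonyl oxygen on both sides. So O8-C4 forms and O7-C4 breaks. In the same step C5-O7 rises to a double bond and C1-C6 rises to a double bond, while O8-C1 drops to a single bond and C6-C5 drops to a single bond.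

What should the transition state look like, judged from the drawing alone? The forecaster pictured the formyl carbon bound to both oxygens at once. It reasoned that the conjugation of the ring with the ketone on the left and with the double bond on the right should roughly balance. The forecaster concluded that a shift so balanced would have a central transition state. O7-C4 and O8-C4 were both expected to stretch strongly beyond a normal ester carbon-oxygen bond, with the forming bond the longer of the two.

How high should the climb be? The forecaster reasoned that the formyl carbon would have to become close to pentacoordinate (a mistake, since even when bound to both O7 and O8 it is only tetracoordinate), and that the conjugation of the backbone would be disrupted on the way. Those two costs were expected to set the barrier.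

Now the calculation. What follows is electronic energy at ωB97X-D/def2-TZVP on geometries from B3LYP-D3(BJ)/def2-SVP in the gas phase wherever nothing else is named, with each barrier counted from the minimum at the reactant end of the path.

How high is the climb? On the geometries optimised at B3LYP-D3(BJ)/def2-SVP, the saddle point's and those of the minima on both sides, the barrier in electronic energy above the minimum at the reactant end of the path in the gas phase comes to 10.4 kcal/mol at B3LYP-D3(BJ)/def2-SVP, 9.9 kcal/mol at B3LYP-D3(BJ)/6-31G(d), 9.5 kcal/mol at PBE0-D3(BJ)/def2-SVP, 12.6 kcal/mol at ωB97X-D/def2-SVP and 12.1 kcal/mol at ωB97X-D/def2-TZVP. The blind forecast of 28.0 kcal/mol for the barrier in electronic energy above the minimum at the reactant end of the path at ωB97X-D/def2-TZVP//B3LYP-D3(BJ)/def2-SVP in the gas phase was 15.9 kcal/mol too high.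

How do the two ends of the path compare in energy? The calculation finds a 0.6 kcal/mol reaction energy in electronic energy between the minima at the two ends of the path at ωB97X-D/def2-TZVP//B3LYP-D3(BJ)/def2-SVP in the gas phase.

Does a surrounding medium change the climb? Going from the gas phase to a conductor-like polarizable continuum model of acetonitrile at B3LYP-D3(BJ)/def2-SVP, in electronic energy, moves the barrier, counted from the reactant at its lowest located minimum, by 0.0 kcal/mol, which counts as about the same. Going from the gas phase to the SMD (solvation model based on density) continuum model of acetonitrile at B3LYP-D3(BJ)/def2-SVP, in electronic energy, moves the barrier, counted from the reactant at its lowest located minimum, by 0.3 kcal/mol, which counts as about the same. Going from the gas phase to a conductor-like polarizable continuum model of toluene at B3LYP-D3(BJ)/def2-SVP, in electronic energy, moves the barrier, counted from the reactant at its lowest located minimum, by 0.0 kcal/mol, which counts as about the same. Going from the gas phase to the SMD (solvation model based on density) continuum model of toluene at B3LYP-D3(BJ)/def2-SVP, in electronic energy, moves the barrier, counted from the reactant at its lowest located minimum, by 0.4 kcal/mol, which counts as about the same.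

Next comes the geometry, beginning with the bond that breaks. The optimised structures have O7-C4 at 1.37 Å at the reactant end of the path and O7-C4 at 1.68 Å at the transition state. The forecast of 1.92 Å for O7-C4 was 0.24 Å too long.

For the forming bond, the two structures to read are the product and the saddle point, with O8-C4 at 1.38 Å at the product end of the path and O8-C4 at 1.67 Å at the transition state. The forecast of 1.98 Å for O8-C4 was 0.31 Å too long. O8-C4 at the transition state, 1.67 Å, and O7-C4, 1.68 Å, are about the same.

What do the bonds look like electronically at that point? By bond order is meant the Wiberg bond order in the IAO basis, by charge the IAO charge, at B3LYP-D3(BJ)/def2-SVP. Around the formyl carbon the calculation shows an O8-C4 bond order of 0.54 at the transition state and an O7-C4 bond order of 0.53. The two bonds drawn double on the right stand with a C1-C6 bond order of 1.34 and a C5-O7 bond order of 1.38. The two bonds drawn double on the left stand with an O8-C1 bond order of 1.35 and a C6-C5 bond order of 1.36.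

And the charges on the three atoms O7, C4 and O8? Each is best read beside its own value in the reactant. O8 carries a charge of -0.43 e on O8 at the reactant end of the path and a charge of -0.37 e on O8 at the transition state. O7 carries a charge of -0.32 e on O7 at the reactant end of the path and a charge of -0.37 e on O7 at the transition state. C4 carries a charge of 0.42 e on C4 at the reactant end of the path and a charge of 0.42 e on C4 at the transition state.

Where on the path does the saddle point stand? O8-C4 has made 53% of its change in bond order, and O7-C4 has made 49% of its change in bond order. O8-C4 and O7-C4 are about equally far along at the transition state. The two forming and breaking bonds have made 51% of their change in bond order on average at the transition state. The blind forecast that the transition state would be central holds: the saddle point is central.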